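`CC[C:6](=[O:2])/[CH:8]=[C:7](/C)[O:3][CH:4]=O`

An ethyl group stands on C6 and a methyl group on C7 in `CC[C:6](=[O:2])/[CH:8]=[C:7](/C)[O:3][CH:4]=O>>CC/[C:6]([O:2][CH:4]=O)=[CH:8]/[C:7](C)=[O:3]`, and the formyl carbon C4 stands on O3. As drawn, from left to right, this step is a 1,5-shift of an acyl group between the two oxygens of an enol ester of a 1,3-dicarbonyl compound. The reactant `CC[C:6](=[O:2])/[CH:8]=[C:7](/C)[O:3][CH:4]=O` is a ketone at one end of its chain and an enol ester at the other. C6 bears the ethyl group, carries O2 as a carbonyl oxygen and is singly bonded to C8, which bears one hydrogen. C8 is doubly bonded to C7, and C7 bears the methyl group and O3. O3 has two carbon neighbours, C7 and C4, whereas O2 has C6 alone. The two ends of the chain differ in one group, ethyl at C6 and methyl at C7. The acyl group that shifts is the formyl group: C4 bears one hydrogen and its own carbonyl oxygen, and it carries no carbon substituent. At C4, O2-C4 forms and O3-C4 breaks. Along the chain, C6-C8 rises to a double bond, C7-O3 rises to a double bond, O2-C6 drops to a single bond and C8-C7 drops to a single bond. In the product `CC/[C:6](=[CH:8]/[C:7](C)=[O:3])[O:2][CH:4]=O` the formyl group stands on O2, C6 bears the ethyl group and a double bond to C8, and C7 is a ketone carbon bearing the methyl group and O3. Geometries from B3LYP-D3(BJ)/def2-SVP; on them electronic energies in the gas phase, barriers from the reactant at its lowest located minimum. At B3LYP/def2-SVP this step's barrier is 11.3 kcal/mol, at B3LYP-D3(BJ)/def2-SVP 11.4 kcal/mol: a move by +0.1 kcal/mol. For that change the class's median is -0.1 kcal/mol over 160 steps computed alike; eight of ten lie between -1.7 kcal/mol and +0.3 kcal/mol; this step lies inside that span. The class's median move, -0.1 kcal/mol, is small: what counts on a next step of this class computed alike is the allowance: the barrier at B3LYP/def2-SVP with the median added came within 1.6 kcal/mol of the barrier at B3LYP-D3(BJ)/def2-SVP in eight of ten or more of these steps. On this step itself 11.3 kcal/mol with the median added gives 11.2 kcal/mol, 0.2 kcal/mol from the 11.4 kcal/mol at B3LYP-D3(BJ)/def2-SVP: within that allowance.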